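Let us begin with what the forecaster could see, and what not. It could see the two drawn structures, the reactant `C[N:9](/[C:1](C)=[N:5]\N)[CH2:8]O` and the product `C/[N:9]=[C:1](\C)[N:5](N)[CH2:8]O`, the bonds that change, and the kind of calculation that was asked for. It could see no number at all.

What do you read off the drawings yourself? In the reactant, the hydroxymethyl carbon C8 is bonded to N9, which also carries a methyl group. C1 carries a methyl group too, and it is drawn with a double bond to N5, the nitrogen that bears the amino group. In the product, C8 is bonded to N5. So C8-N9 breaks and C8-N5 forms. N5-C1 drops to a single bond, and C1-N9 rises to a double bond. The reacting atoms C8, N9, C1 and N5 make a ring of four atoms at the transition state.

How did the forecast run from there? The forecaster reasoned that a shift of an alkyl group over a unit of three atoms has no orbital advantage, so the barrier should be high. It pictured the migrating carbon with both of its bonds to nitrogen long and weak. The forecaster thought that the hydroxyl oxygen on C8 would take up positive charge developing on that carbon, and that the amino group on N5 should make N5 a stronger nucleophile toward it. The forecaster concluded that this help would bring the barrier below that of a bare alkyl shift. On the geometry, it expected C8 to sit roughly in the middle between the two nitrogens, with C8-N9 the marginally shorter of the two partial bonds. The forecaster judged reactant and product to be of like stability, so the transition state should be central.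

Now to the calculation, geometry first. The saddle point shows C8-N9 at 2.22 Å and C8-N5 at 2.23 Å at the transition state. You will want bond orders next, and a word on terms belongs here: by bond order is meant the Wiberg bond order in the IAO basis, by charge the IAO charge, at B3LYP-D3(BJ)/def2-SVP on the data set's geometries. The calculation gives C8-N9 with a bond order of 0.35 at the transition state and C8-N5 with a bond order of 0.33. What about the two bonds inside the three-atom unit? The calculation gives N5-C1 with a bond order of 1.45 and C1-N9 with a bond order of 1.44. On how far each of the bonds to C8 has come: C8-N9 has made 65% of its change in bond order, and C8-N5 has made 33% of its change in bond order. The calculation adds that on average the two forming and breaking bonds stand at 49% of their change in bond order. And the charge on the migrating carbon? The calculation gives C8 with a charge of 0.06 e, with N5 with a charge of -0.26 e and N9 with a charge of -0.37 e.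

How high is the barrier? One convention before the energies: unless something else is named, an energy here is an electronic energy at B3LYP-D3/TZVP in the gas phase, and a barrier is counted from the reactant as the data set optimised it on its own. The RGD1 data set reports no path followed from this saddle point at a DFT level; it assigned the saddle point to this reaction with a trained classifier; the energies, at B3LYP-D3/TZVP, are the set's own, and the bond orders and charges are ours, at B3LYP-D3(BJ)/def2-SVP on the set's geometries. The data set lists this step in the opposite direction: the side told here as the reactant is the one that it lists as the product, and the barrier told here is counted from the data set's own energies of the saddle point and of that side. The calculation gives a barrier in electronic energy at B3LYP-D3/TZVP in the gas phase (above the reactant as the data set optimised it on its own) that comes to 66.5 kcal/mol. Between the two sides it gives a reaction energy of -2.4 kcal/mol in electronic energy at B3LYP-D3/TZVP in the gas phase (between the molecules of the two sides, each as the data set optimised it on its own). For the way back the calculation gives a reverse barrier in electronic energy at B3LYP-D3/TZVP in the gas phase (above the product as the data set optimised it on its own) that comes to 68.9 kcal/mol.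

That leaves the verdicts, item by item. On the breaking bond: the blind forecast of 2.00 Å for C8-N9 at the transition state is 0.22 Å shorter than the calculated value. On the forming bond: the forecast of 2.05 Å for C8-N5 is 0.18 Å shorter than the calculated value. On the look of the transition state: the blind forecast that the transition state would be central holds: this is a central transition state. On the barrier: the blind forecast of 38.0 kcal/mol for the barrier in electronic energy at B3LYP-D3/TZVP in the gas phase (above the reactant as the data set optimised it on its own) lies 28.5 kcal/mol under the calculated value.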